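The opening thought on seeing `C[SiH2:2][C:8](c1cccc(C(F)(F)F)c1)=[O:5]>>C[SiH2:2][O:5][C:8]c1cccc(C(F)(F)F)c1` goes to the silicon atom: Si2 is bonded to C8 on the left of the arrow and to O5 on the right. As drawn, from left to right, this step is a 1,2-shift of silicon from carbon to oxygen in an acylsilane. A methyl group stays on Si2 throughout the drawing, and the ring with its trifluoromethyl group stays on C8. On the right, C8 keeps only two bonds, one to O5 and one to the ring. The drawing demands that Si2-O5 forms, that Si2-C8 breaks and that C8-O5 drops to a single bond.

The forecaster pictured Si2 sliding across the carbon-oxygen double bond through a bridged three-membered arrangement. It reasoned that silicon would tolerate such a bridge because its valence shell was large and the oxygen lone pair could donate into it. The forecaster judged that the step should be clearly uphill because a carbene would be created at the expense of a strong carbon-oxygen double bond and a silicon-carbon single bond, with only a silicon-oxygen bond gained. The forecaster concluded that such an uphill step should have a late transition state resembling the product. Si2-O5 should then be fairly short already, on its way to a normal single bond, and Si2-C8 should be stretched well past its normal length without being severed. The forecaster guessed a figure for the barrier and one for each of these two distances.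

What lies between the two drawn structures? The path runs in two stages through a single transition state, with no minimum between them. The energy of the step is the next question. What follows is electronic energy at ωB97M-V/def2-TZVP on geometries from B3LYP-D3(BJ)/def2-SVP in the gas phase, with each barrier counted from the minimum at the reactant end of the path, wherever nothing else is named. Across the whole step the calculation places a 25.1 kcal/mol reaction energy between the minima at the two ends of the path, in electronic energy at ωB97M-V/def2-TZVP//B3LYP-D3(BJ)/def2-SVP in the gas phase. The climb to the saddle point comes out as a 29.4 kcal/mol barrier above the minimum at the reactant end of the path, in electronic energy at ωB97M-V/def2-TZVP//B3LYP-D3(BJ)/def2-SVP in the gas phase. The blind forecast of 30.0 kcal/mol for the barrier in electronic energy above the minimum at the reactant end of the path at ωB97M-V/def2-TZVP//B3LYP-D3(BJ)/def2-SVP in the gas phase turned out 0.6 kcal/mol too high, which counts as a hit.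

The geometry comes next, beginning with the bond that forms. The new bond ends up with Si2-O5 measuring 1.74 Å at the product end of the path. The optimised saddle structure has Si2-O5 measuring 1.85 Å at the transition state. The forecast of 1.95 Å for Si2-O5 turned out 0.10 Å too long, which counts as a hit. The bond that breaks starts out with Si2-C8 measuring 1.95 Å at the reactant end of the path. In the saddle structure the calculation has Si2-C8 measuring 2.04 Å at the transition state. The forecast of 2.25 Å for Si2-C8 turned out 0.21 Å too long.

Distances alone leave open what happens to the electrons, and two further measures can be read from the calculation. By bond order is meant the Wiberg bond order in the IAO basis, by charge the IAO charge, at B3LYP-D3(BJ)/def2-SVP. The charges at the three reacting atoms can be compared between the two points of the path. The calculation places 0.71 e on Si2 at the reactant end of the path and 0.96 e on Si2 at the transition state. The carbonyl carbon has 0.12 e on C8 at the reactant end of the path and 0.02 e on C8 at the transition state. Oxygen has -0.39 e on O5 at the reactant end of the path and -0.46 e on O5 at the transition state.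

How far have the bonds come by the saddle point? The optimised structure shows Si2-O5 with a bond order of 0.43 and Si2-C8 with a bond order of 0.48, alongside C8-O5 with a bond order of 1.55. Set against the two ends of the path, these orders give a measure of progress for each bond. Si2-O5 has covered 61% of the way to its product bond order, and Si2-C8 has covered 47% of the way to its product bond order. The two forming and breaking bonds have made 54% of their change in bond order on average, with a synchronicity of 0.88 at the transition state. As for the position of the saddle point on the path, the blind forecast that the transition state would be late does not hold: the transition state is central.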